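Every bond stays in place on both sides of this step, and the end form is drawn exactly like the start form. Each shows a rotation about the bond between two aromatic rings, by way of the flat form. You asked how these turns compare, and the answer begins with a careful look at each drawing. OrbMol v2, a neural network potential, gave the geometries and energies. Here are the molecules, each with its axis named.

First is `Cn1ncnc1COc1c(-c2ccccc2F)c2cn[n:8][c:7](-[c:5]3[c:1](F)cc(F)c[c:2]3[F:4])[n:3]2[n:6]1`, compound P, whose axis C7-C5 links a fused pair of rings holding several nitrogens to a benzene ring carrying fluorines. Of the four atoms beside the axis of compound P, N3 belongs to a fused ring, N8 is bare, C1 bears a fluorine and C2 bears a fluorine. Away from the axis, the five-membered ring carries a fluorophenyl ring and an ether arm that ends in a methylated five-membered ring.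

Second is `CC[CH2:15][n:14]1c2nc(N3CCN(C)CC3)ccc2[n:11][c:16]1-[c:13]1[c:9](Br)ccc[cH:10]1`, compound Q, whose axis C16-C13 joins a benzene ring to a five-membered ring fused with a pyridine ring. Next to the axis of compound Q, C9 bears a bromine, C10 bears a hydrogen, N14 bears a methylene carbon and N11 is bare. The methylene carbon continues into an ethyl group, and the pyridine ring holds a methylpiperazine group far from the axis.

Third is `N#Cc1c[c:18](F)[c:23](-[c:24]2[c:17](=[O:20])ccn3c(-c4ccc(F)cc4F)ccc[c:21]32)[c:19]([F:22])c1`, compound R, whose axis C23-C24 joins a benzene ring, with a cyano group opposite the axis, to a fused pair of six-membered rings sharing a nitrogen. Around C23-C24 of compound R, C18 bears a fluorine, C19 bears a fluorine, C17 bears a carbonyl oxygen and C21 belongs to a fused ring. A difluorophenyl ring sits on the carbon beside that shared nitrogen.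

How do the barriers rank?

Begin with the neighbours that meet during each turn. In the flat form of compound P N3 lines up with C2, and N8 with C1. The twist of one ring against the other of compound P moves from about 65° through 0° at the saddle point to about 65°. Where N3 of compound P passes C2, the nearest approach is N6···F4 at 2.45 Å.

The second turn has its own pairing of neighbours. Going through the plane brings N14 of compound Q past C10 and N11 past C9. The twist of one ring against the other of compound Q is about 70° before the turn, 3° at the saddle point and about 80° after the turn. Where N14 of compound Q passes C10, H15···H10 closes to 1.85 Å at the saddle point.

The third turn sets carbon against carbon on both edges. Going through the plane brings C19 of compound R past C17 and C18 past C21. The twist of one ring against the other of compound R goes from about 65° before the turn to 9° at the saddle point and to about 65° after the turn. Where C19 of compound R passes C17, F22···O20 closes to 2.46 Å at the saddle point.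

Now put the energies on one scale. Read electronic energy, gas phase, counted from the starting form. The first turn crosses a saddle point 18.3 kcal/mol above the start for compound P. Next comes a 10.5 kcal/mol barrier for compound Q. The last turn climbs to a saddle point 28.5 kcal/mol above the start for compound R. One starting conformer of each molecule was followed. End minus start of compound P is 0.5 kcal/mol, too little to call one the lower. One saddle point was located for each molecule, and no further one was sought. End minus start of compound Q is 0.5 kcal/mol, too little to call one the lower. The potential was trained to reproduce ωB97M-V/def2-TZVPD results. End minus start of compound R is 0.1 kcal/mol, too little to call one the lower. The barriers rise in the order compound Q, compound P, compound R. That order answers your question for these turns, each taken along the path drawn here. The molecules differ far from the axis too, and the barriers include those differences.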